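Bonds to sort out in `COC(=O)[CH:6]=[N+:5]=[N-:4].COC[C:2](C)=[S:1]>>COC[C@:2]1(C)[N:4]=[N:5][C@@H:6](C(=O)OC)[S:1]1`: C6-S1 and N4-C2 form, C6-N5 drops to a single bond, and S1-C2 drops to a single bond.

The step drawn here, read from left to right, is a 1,3-dipolar cycloaddition of a diazo compound to a thiocarbonyl group.

Molecule one, for my notes: `COC(=O)[CH:6]=[N+:5]=[N-:4]` is the diazo compound, a three-atom chain of C6, N5 and N4, with the formal plus charge on N5 and the formal minus charge on N4. C6 carries one hydrogen and a methyl ester group, attached through the ester's carbonyl carbon. Molecule two: `COC[C:2](C)=[S:1]` is the thiocarbonyl compound, with S1 doubly bonded to C2. C2 carries a methyl group and a methoxymethyl group. C6 and N4 are the two ends of the chain, and S1 and C2 are the two atoms of the thiocarbonyl group. New in `COC[C@:2]1(C)[N:4]=[N:5][C@@H:6](C(=O)OC)[S:1]1` is a ring of five atoms, S1, C2, N4, N5 and C6, with both formal charges gone. C2 now bears S1, N4, the methyl group and the methoxymethyl group; C6 bears S1, N5, the hydrogen and the ester group. Both are drawn as stereocentres.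

The two barriers told here count from the separated molecules; in this class two molecules meet at the saddle point; all at B3LYP-D3(BJ)/def2-SVP, geometries and harmonic frequencies too, as ideal gases at 298.15 K and 1 atm each. Zero-point energy, thermal enthalpy and entropy all change on the way up; the first two changes, and minus the temperature times the third, make the electronic barrier a free energy of activation. This step's barrier: 4.7 kcal/mol in electronic energy, 19.2 kcal/mol in free energy; the correction is +14.5 kcal/mol. Two molecules become one unit at the saddle point, so free motion turns into vibration: the entropy term alone comes to +13.7 kcal/mol. +14.4 kcal/mol is the median correction over 44 of the class's steps, and +13.7 kcal/mol to +14.9 kcal/mol holds four in five of them; the step told here lies inside that range. A margin of 0.7 kcal/mol around the electronic barrier plus 14.4 kcal/mol took in at least four in five of these steps: keep it for a further step. Tried on this step: 4.7 kcal/mol and 14.4 kcal/mol add up to 19.1 kcal/mol; the calculation gives 19.2 kcal/mol: 0.1 kcal/mol off, inside the margin.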